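Every member of this series starts from an aryl nitrile sulfide and one and the same alkyne, and the reaction as drawn for the phenyl member is `c1ccc([C:6]#[N+:7][S-:4])cc1.C[C:1]#[C:3]CO>>C[c:1]1[s:4][n:7][c:6](-c2ccccc2)[c:3]1CO`. The dipole `c1ccc([C:6]#[N+:7][S-:4])cc1` carries its ring on the carbon C6. C6 is bonded to N7, and N7 is bonded to the terminal sulfur S4. The alkyne `C[C:1]#[C:3]CO` has a methyl group on C1 and a hydroxymethyl group on C3. Two bonds form, C6-C3 and S4-C1. In the reactants C6-N7 and C3-C1 are drawn as triple bonds. The product `Cc1snc(-c2ccccc2)c1CO` holds a five-membered ring of three carbons, one nitrogen and one sulfur, and its three ring carbons bear the phenyl group, the hydroxymethyl group and the methyl group.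

The alkyne side stays the same from member to member. The position that varies is the group on C6, directly attached to a reacting atom. The four dipoles are `[S-:4][N+:7]#[C:6]c1ccccc1` with the phenyl group, `Fc1c(F)c(F)c([C:6]#[N+:7][S-:4])c(F)c1F` with the pentafluorophenyl group, `[S-:4][N+:7]#[C:6]c1ccc(Cl)cc1` with the 4-chlorophenyl group and `Fc1ccccc1[C:6]#[N+:7][S-:4]` with the 2-fluorophenyl group. Two of these groups carry fluorine on a ring carbon directly beside the carbon bonded to C6: the 2-fluorophenyl group on one such carbon, the pentafluorophenyl group on both. The pentafluorophenyl group also has fluorine on its remaining three ring positions. The 4-chlorophenyl group has its halogen on the ring carbon opposite the bond to C6. The phenyl group has hydrogen at all of these positions.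

From the structures alone, the forecaster reasoned that the whole difference would lie in the aryl ring. It argued that pulling electron density out of the dipole would lower the dipole's empty orbital and strengthen its interaction with the filled orbital of the alkyne. The forecaster also thought that a dipole less stabilized by conjugation with its ring would spend less energy on distortion. Withdrawing aryl groups should therefore lower the barrier, and a stronger pull should lower it further. The pentafluorophenyl member was expected to have the lowest barrier. Its two ortho fluorines were mistakenly expected to twist the ring and cut the conjugation: in the free dipole the nitrile sulfide unit is linear, so the ring cannot twist out of conjugation with it. The 2-fluorophenyl member should come next, with one inductive fluorine close to C6 and, on the same mistaken premise, a slight twist. A chlorine at the para position was expected to withdraw weakly. The 4-chlorophenyl member should therefore sit just below the phenyl member, which should have the highest barrier.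

What remains is to put energies on these four structures. Unless something else is named, an energy here is an electronic energy at ωB97M-V/def2-TZVP on geometries from B3LYP-D3(BJ)/def2-SVP in the gas phase and a barrier is counted from the separated molecules. Concerning the barriers, the blind forecast that the barriers would rise in the order the pentafluorophenyl member, the 2-fluorophenyl member, the 4-chlorophenyl member and the phenyl member holds as far as the calculation tells them apart: in rising order of the barrier in electronic energy above the separated molecules at ωB97M-V/def2-TZVP//B3LYP-D3(BJ)/def2-SVP in the gas phase: the pentafluorophenyl member, 9.2 kcal/mol; the 2-fluorophenyl member, 12.2 kcal/mol, and the 4-chlorophenyl member, 12.6 kcal/mol, and the phenyl member, 12.7 kcal/mol, about the same. The four values span a range of 3.5 kcal/mol between the lowest and the highest value of the barrier in electronic energy above the separated molecules at ωB97M-V/def2-TZVP//B3LYP-D3(BJ)/def2-SVP in the gas phase in the series. The energies from the geometry optimisations themselves span a range of 4.0 kcal/mol between the lowest and the highest value of the barrier in electronic energy above the separated molecules at B3LYP-D3(BJ)/def2-SVP in the gas phase in the series.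

Which other quantity changes from member to member along with the barrier? Does the reaction energy go along with the barrier here? In rising order of the reaction energy in electronic energy between the separate, relaxed molecules of the two sides at ωB97M-V/def2-TZVP//B3LYP-D3(BJ)/def2-SVP in the gas phase: the pentafluorophenyl member, -89.9 kcal/mol; the 2-fluorophenyl member, -87.2 kcal/mol; the 4-chlorophenyl member, -85.7 kcal/mol; the phenyl member, -84.4 kcal/mol.

The next place to look is the saddle point itself, and the terms for it need fixing. The charges are IAO charges and the bond orders are of Wiberg's kind, in the IAO basis, at B3LYP-D3(BJ)/def2-SVP. How far apart do the reacting atoms stand there? The distances of the two forming bonds give C6-C3 at 2.31 Å and S4-C1 at 2.71 Å at the transition state of the phenyl member, and C6-C3 at 2.30 Å and S4-C1 at 2.73 Å at the transition state of the pentafluorophenyl member. The remaining pair of members has C6-C3 at 2.31 Å and S4-C1 at 2.71 Å at the transition state of the 4-chlorophenyl member, and C6-C3 at 2.31 Å and S4-C1 at 2.72 Å at the transition state of the 2-fluorophenyl member.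

How far have the bond orders moved at that point? The two forming bonds have made 19% of their change in bond order on average at the transition state of the phenyl member, and the two forming bonds have made 19% of their change in bond order on average at the transition state of the pentafluorophenyl member. Likewise, the two forming bonds have made 19% of their change in bond order on average at the transition state of the 4-chlorophenyl member, and the two forming bonds have made 19% of their change in bond order on average at the transition state of the 2-fluorophenyl member. The transition state is early in all four members.

How evenly do the two new bonds share the change? The calculation finds a synchronicity of 0.99 at the transition state of the phenyl member and a synchronicity of 0.99 at the transition state of the pentafluorophenyl member. The other two rings bring a synchronicity of 0.99 at the transition state of the 4-chlorophenyl member and a synchronicity of 1.00 at the transition state of the 2-fluorophenyl member. C6-C3 and S4-C1 are about equally far along at the transition state of the pentafluorophenyl member, and at the transition state of the 2-fluorophenyl member, S4-C1 and C6-C3 are about equally far along.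

Charges on the reacting atoms are the last quantity to set side by side. Along the S4-C1 contact the saddle point carries S4 with a charge of 0.02 e at the transition state of the phenyl member and C1 with a charge of -0.03 e. The same two atoms hold S4 with a charge of 0.04 e at the transition state of the pentafluorophenyl member and C1 with a charge of -0.01 e. In the two singly halogenated rings they hold S4 with a charge of 0.02 e at the transition state of the 4-chlorophenyl member and C1 with a charge of -0.02 e, then S4 with a charge of 0.03 e at the transition state of the 2-fluorophenyl member and C1 with a charge of -0.03 e. The C6-C3 contact carries C6 with a charge of 0.11 e at the transition state of the phenyl member and C3 with a charge of -0.13 e. Its two atoms hold C6 with a charge of 0.11 e at the transition state of the pentafluorophenyl member and C3 with a charge of -0.14 e.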